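`[CH3:5][OH:7].c1ccc(/[CH:3]=[N:2]/c2ncco2)cc1>>[CH2:5]=[O:7].c1ccc([CH2:3][NH:2]c2ncco2)cc1`

`[CH3:5][OH:7].COC/[N:2]=[CH:3]/c1ccccc1>>[CH2:5]=[O:7].COC[NH:2][CH2:3]c1ccccc1`

Each of the two reactions drawn here, read from left to right, is an uncatalysed transfer of two hydrogens from an alcohol to an imine.

The single change between the two structures is the group on N2. The oxazol-2-yl member carries there an oxazol-2-yl ring, a five-membered ring of three carbons, one nitrogen and one oxygen, joined to N2 through the ring carbon that stands between the ring nitrogen and the ring oxygen. The methoxymethyl member carries a methoxymethyl group, joined to N2 through its methylene carbon, which bears a methoxy oxygen. Everything else in the two drawings is the same. The alcohol in both members is methanol, in which C5 bears H5 and O7 bears H7. The imine has a double bond between C3 and N2, and C3 bears one hydrogen and a phenyl ring. In both members, H5-C5 and O7-H7 break, while H5-C3 and H7-N2 form. C3-N2 drops to a single bond and C5-O7 rises to a double bond. The varied group stands directly on N2, an atom on which a new bond forms, and next to C3. No bond within either group forms or breaks. The products are formaldehyde and a secondary amine, in which N2 bears the former H7, the varied group and C3, a methylene carbon that carries the former H5 and the phenyl ring.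

A barrier means, for both members, the height above the separated molecules; all barriers here are electronic energies from one level, B3LYP-D3(BJ)/def2-SVP; no lower barrier is named where the two lie within 1.0 kcal/mol; both media use one set of geometries, optimised in the gas phase. The barriers in the gas phase are 22.4 kcal/mol for the oxazol-2-yl member and 20.5 kcal/mol for the methoxymethyl member; the gap is 1.9 kcal/mol, and the lower barrier is the methoxymethyl member's. In a conductor-like polarizable continuum model of toluene the barrier is 23.6 kcal/mol for the oxazol-2-yl member and 21.3 kcal/mol for the methoxymethyl member; the methoxymethyl member's is the lower by 2.3 kcal/mol. Set against the gas phase, the conductor-like model of toluene moves the oxazol-2-yl member's barrier by +1.2 kcal/mol and the methoxymethyl member's by +0.8 kcal/mol; with its sign, as the methoxymethyl member's barrier less the oxazol-2-yl member's, the gap reads -1.9 kcal/mol and then -2.3 kcal/mol: a move of 0.4 kcal/mol. Over 192 counted pairs, made of 189 reactions of this class, a single barrier moves by a median of 0.8 kcal/mol, the gap of a pair by a median of 0.2 kcal/mol, signs left aside; eight of ten gaps stay within 0.4 kcal/mol; 103 of the pairs have a gap that is called in the gas phase: in the conductor-like model of toluene the order is kept in 88 of these, turned round in none and too close to call in 15; this pair is among those counted. Where a further pair of the class comes in, the gap in the conductor-like model of toluene is usually found within 0.4 kcal/mol of the gap in the gas phase; against a gap's 0.2 kcal/mol, a barrier's own median move is 0.8 kcal/mol: twice as much or more; none of these numbers says how accurate the continuum model is. Here the gap moves by 0.4 kcal/mol, which is within the allowance of 0.4 kcal/mol; the pair's order holds: the methoxymethyl member has the lower barrier in the gas phase and in the conductor-like model of toluene.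

How often such an estimate holds was counted on some computed cases of the class; for further cases it may hold less often.

On the same geometries the more reliable ωB97M-V/def2-TZVP gives gas-phase barriers of 30.7 kcal/mol for the oxazol-2-yl member and 30.7 kcal/mol for the methoxymethyl member. By those values the two barriers are too close to rank. In toluene, by the same solvent shifts as above, they become 31.9 kcal/mol for the oxazol-2-yl member and 31.5 kcal/mol for the methoxymethyl member, so there the two barriers are too close to rank.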